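`CC(C)C1([S@@H+:3][SiH2-:2])CC1`

Si2-H3 has to be made and S3-H3 has to be broken in `CC(C)C1([S@@H+:3][SiH2-:2])CC1>>CC(C)C1([S:3][SiH3:2])CC1`. As drawn, from left to right, this step is a shift of a hydrogen from sulfur to silicon in the Lewis adduct of a silylene with a single thiol molecule, the second half of the insertion into the S-H bond, computed in the gas phase. The reactant is a cyclopropane with two substituents on one ring carbon: an isopropyl group and the sulfur S3. As drawn, S3 has three bonds, to that ring carbon, to Si2 and to H3, and it carries the formal positive charge. Si2 carries the formal negative charge and has two hydrogens of its own beyond its bond to S3. The two charges are on directly bonded atoms, and the molecule is neutral overall. New in the product is the bond Si2-H3: Si2 now bears three hydrogens and no charge, and S3, with two bonds, bears no hydrogen and no charge. The two barriers are taken from the reactant at its lowest located minimum; one level serves throughout, B3LYP-D3(BJ)/def2-SVP, for geometries and harmonic frequencies too; free energies are for an ideal gas at 1 atm, 298.15 K; in this class one molecule passes through the saddle point. A Gibbs free energy of activation adds to the electronic barrier the changes in zero-point energy, thermal enthalpy and, times minus the temperature, entropy. -0.6 kcal/mol: that is the correction of this step, whose barrier is 15.8 kcal/mol in electronic energy and 15.2 kcal/mol in free energy. The class is counted over 141 steps: their median correction is -2.2 kcal/mol, and four in five of them fall between -2.8 kcal/mol and -1.7 kcal/mol; the step told here lies over that range. Taking 2.2 kcal/mol off the electronic barrier of each of these steps gave the one in free energy to within 0.6 kcal/mol in at least four cases in five: the margin to keep. 15.8 kcal/mol less 2.2 kcal/mol leaves 13.6 kcal/mol; computed: 15.2 kcal/mol; the gap, 1.6 kcal/mol, lies outside the margin.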